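`Fc1ccccc1[C:9]#[N+:8][S-:6].[CH2:5]=[CH2:1]`

What can I read off this step from its structures, before any calculation comes in?

Begin with what sits at the reacting atoms. C9 carries a phenyl ring with a fluorine on the ring carbon next to the point of attachment, S6 carries nothing beyond its link to N8, and C5 and C1 are two methylene ends, each with two hydrogens. The whole step, as drawn, is `Fc1ccccc1[C:9]#[N+:8][S-:6].[CH2:5]=[CH2:1]>>Fc1ccccc1[C:9]1=[N:8][S:6][CH2:1][CH2:5]1`. As drawn, from left to right, this step is a 1,3-dipolar cycloaddition of a nitrile sulfide to an alkene.

On the left stand two molecules. The nitrile sulfide `Fc1ccccc1[C:9]#[N+:8][S-:6]` is a chain of three atoms, C9, N8 and S6, with C9-N8 drawn as a triple bond, a formal positive charge on N8 and a formal negative charge on S6. Its partner `[CH2:5]=[CH2:1]` is ethene, with C5-C1 drawn as a double bond. On the right stands one molecule, `Fc1ccccc1[C:9]1=[N:8][S:6][CH2:1][CH2:5]1`, which has a five-membered ring and bears no formal charges. Two bonds form: C9-C5 joins the carbon of the chain to one methylene end, and S6-C1 joins the sulfur to the other. C5-C1 drops to a single bond. C9-N8 is drawn as a double bond in the product.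

One set of geometries, optimised at B3LYP-D3(BJ)/def2-SVP, serves both levels; electronic energies in the gas phase are used throughout; by reaction energy is meant the difference between the separate, relaxed molecules of the two sides. The reaction energy of this step is -46.3 kcal/mol at B3LYP-D3(BJ)/def2-SVP, -42.9 kcal/mol at B3LYP-D3(BJ)/def2-TZVP, a shift of +3.4 kcal/mol. In this class, with 792 steps counted, the shift has a median of +3.6 kcal/mol, eight of ten from +2.7 kcal/mol to +4.7 kcal/mol; among those counted, this step lies inside that span. For a further step of this class, the reaction energy at B3LYP-D3(BJ)/def2-TZVP is estimated as the one at B3LYP-D3(BJ)/def2-SVP plus 3.6 kcal/mol, give or take 1.1 kcal/mol, that span's farthest reach from its median; such a margin covers the move from one level to the other and says nothing of the error left at the second. This step by the rule: -46.3 kcal/mol plus 3.6 kcal/mol comes to -42.7 kcal/mol, against -42.9 kcal/mol at B3LYP-D3(BJ)/def2-TZVP; the two values lie 0.2 kcal/mol apart, inside the margin. On the same geometries the more reliable ωB97M-V/def2-TZVP gives this step a reaction energy of -53.8 kcal/mol.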